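The oxazol-2-yl member: `C[C:8](=[O:3])[C:6](c1ncco1)=[C:5]=[O:1].[CH2:7]=[O:10]>>C[C:8]1=[C:6](c2ncco2)[C:5](=[O:1])[O:10][CH2:7][O:3]1`. The isopropyl member: `CC(C)[C:6]([C:8](C)=[O:3])=[C:5]=[O:1].[CH2:7]=[O:10]>>CC(C)[C:6]1=[C:8](C)[O:3][CH2:7][O:10][C:5]1=[O:1]`. One class holds both reactions shown: taken from left to right as drawn, either one is a [4+2] cycloaddition of an alpha-oxoketene with a carbonyl compound to a 1,3-dioxin-4-one.

The single change between the two: the group on C6, an oxazol-2-yl ring in the oxazol-2-yl member and an isopropyl group in the isopropyl member. Left-hand side of each: two molecules. One is formaldehyde, with C7 double-bonded to O10. The other is the alpha-oxoketene: C6 is double-bonded to C5, C5 is double-bonded to O1, and C6 is single-bonded to C8, which carries a methyl group and a double bond to O3. Right-hand side of each: one molecule, a six-membered ring running C8, C6, C5, O10, C7, O3 and back to C8, with O1 as the carbonyl oxygen on C5.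

For both members, O3-C7 and C5-O10 are the two new bonds. O3-C8 drops to a single bond. C6-C5 drops to a single bond. C7-O10 drops to a single bond. C8-C6 rises to a double bond.

The varied group sits directly on C6 on both sides, so it is on an atom whose bonds change. On the left, C6 is the chain atom between C5 and C8; on the right, C6 is a ring atom.

The structures of reactants and products were optimised once, at B3LYP-D3(BJ)/def2-SVP, and their harmonic frequencies come from that level too; what is compared throughout is the reaction energy at B3LYP-D3(BJ)/def2-SVP in the gas phase; a difference of 1.0 kcal/mol or less is too close to call; above that, the lower reaction energy is the more negative or less positive one; for both members the reaction energy is taken between the separate, relaxed molecules of the two sides, right-hand side less left-hand side; free energy is meant at 298.15 K, with each molecule as an ideal gas at 1 atm; where two molecules become one, the free motion of two is traded for vibration in one, and the entropy so lost puts the reaction energy in free energy above the electronic one. In electronic energy the reaction energy of the oxazol-2-yl member is -36.9 kcal/mol and that of the isopropyl member -35.8 kcal/mol: the oxazol-2-yl member is lower in reaction energy by 1.1 kcal/mol. The reaction energies in free energy are -18.6 kcal/mol (the oxazol-2-yl member) and -15.9 kcal/mol (the isopropyl member); the oxazol-2-yl member's reaction energy is the lower of the two, by 2.7 kcal/mol. The difference, the isopropyl member's reaction energy less the oxazol-2-yl member's, is what a formal exchange would cost or give: the isopropyl member's reaction forwards together with the oxazol-2-yl member's backwards. The shifts from electronic energy to free energy are +18.3 kcal/mol (the oxazol-2-yl member) and +19.9 kcal/mol (the isopropyl member); the difference reads +1.1 kcal/mol in electronic energy and +2.7 kcal/mol in free energy and so changes by 1.6 kcal/mol. For 824 pairs from 468 reactions of the class, a pair's difference changes by a median of 0.4 kcal/mol, against 19.7 kcal/mol for a reaction energy alone, both as sizes; in eight pairs out of ten the change is 0.8 kcal/mol or less; ranking is possible in electronic energy for 551 pairs: in free energy the ranking comes out the same in 498, opposite in 3, too close to call in 50; this pair was itself counted. If the pair is a new one of this class, estimate the difference in free energy by the one in electronic energy; eight times out of ten the two lie within 0.8 kcal/mol; of the 551 ranked pairs the ranking survives in 498; single reaction energies are shifted at least twice as much, 19.7 kcal/mol against 0.4 kcal/mol in the median; the accuracy of the harmonic treatment is not what these counts test. Carried over unchanged, this pair's difference would be off by 1.6 kcal/mol, outside the 0.8 kcal/mol allowed; in electronic energy as in free energy, the lower reaction energy belongs to the oxazol-2-yl member.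

How often such an estimate holds was counted on some computed cases of the class; for further cases it may hold less often.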